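`C[C:9]#[N+:3][CH-:8]/[C:5](C(F)F)=[N:7]/C`

Which bonds have to be made and broken among C9, N3, C8, C5 and N7 in `C[C:9]#[N+:3][CH-:8]/[C:5](C(F)F)=[N:7]/C>>C[c:9]1[n:3][cH:8][c:5](C(F)F)[n:7]1C`? As drawn, from left to right, this step is a ring closure of a C-imidoyl nitrile ylide to an imidazole. On the left you have an open chain, the nitrile ylide, with a triple bond between C9 and N3, a formal plus charge on N3 and a formal minus charge on C8. At its other end stands the imidoyl part, whose double bond is C5-N7. On the right you have the imidazole, a neutral molecule. What is new on the product side? C9-N7 forms, and this bond joins the two ends of the chain. The imidazole is a five-membered ring. And what is gone? No pair of joined atoms comes apart, so no bond breaks outright. Write the imidazole with localised bonds, and you can read the remaining changes off the drawing. C5-N7 drops to a single bond. C8-C5 rises to a double bond. C9-N3, triple in the ylide, is double in that drawing. Where have the formal charges on N3 and C8 gone? The product carries none. What sits at the reacting atoms? C9 carries a methyl group and N7 carries another, and the difluoromethyl group stands on C5. Energies, geometries and harmonic frequencies alike come from B3LYP-D3(BJ)/def2-SVP, gas phase; the class is one in which one molecule becomes another; both reaction energies are differences between the reactant and the product, each at its lowest located minimum, product side less reactant side. The electronic reaction energy of this step, -65.2 kcal/mol, becomes -62.0 kcal/mol with zero-point energy: the correction amounts to +3.2 kcal/mol. Every vibration keeps some energy even at absolute zero, its zero-point energy; the number of molecules stays the same, so no free motion is traded for vibration: the correction comes from vibrations that have grown stiffer or softer. Whatever the class, over 14,077 computed steps in which one molecule becomes another, the largest with 26 non-hydrogen atoms, around a median of 0.0 kcal/mol, four in five of the corrections lie from -0.9 kcal/mol to +1.8 kcal/mol; a step of an unknown class can go by its electronic reaction energy alone, give or take 1.8 kcal/mol. The 43 steps counted for this class have their median correction at +3.0 kcal/mol, and four in five of the corrections lie between +2.7 kcal/mol and +3.3 kcal/mol; this step lies inside that range. Knowing the class sharpens the estimate: add 3.0 kcal/mol to the electronic reaction energy of a further step to reach the one with zero-point energy, margin 0.3 kcal/mol, as far as that range reaches from the median; the two margins come from how far the corrections scatter; the error of the level itself is in neither. Here the rule by the count of molecules leaves -65.2 kcal/mol as it stands, and the calculation gives -62.0 kcal/mol: a gap of 3.2 kcal/mol, outside that rule's margin of 1.8 kcal/mol. With the class's median instead, -65.2 kcal/mol plus 3.0 kcal/mol makes -62.2 kcal/mol, 0.2 kcal/mol away from the computed -62.0 kcal/mol, inside the class's margin of 0.3 kcal/mol; the nearer estimate is the class's.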